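The bromo member: `CC(C)[C:7]#[N+:4][O-:6].C[C:3]#[C:2]Br>>CC(C)[c:7]1[n:4][o:6][c:2](Br)[c:3]1C`

The methoxy member: `CC(C)[C:7]#[N+:4][O-:6].CO[C:2]#[C:3]C>>CO[c:2]1[o:6][n:4][c:7](C(C)C)[c:3]1C`

Read from left to right, both reactions drawn here are of one class: each is a 1,3-dipolar cycloaddition of a nitrile oxide to an alkyne.

Same in both: the nitrile oxide, with an isopropyl group on C7, C7 triple-bonded to N4, and N4 bonded to O6. Formal charges: plus on N4, minus on O6. The other partner is an alkyne in both, C3 triple-bonded to C2, with a methyl group on C3.

Two bonds form in each reaction: C7-C3 and O6-C2. Nothing is drawn as breaking, and no atom leaves: each product holds every atom of its two partners.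

The one change is on C2. In the bromo member C2 carries a bromine atom; in the methoxy member it carries a methoxy group, attached through its oxygen. So the changed group sits directly on an atom that gains a bond, and the methyl group sits on the other alkyne carbon.

Each product is an isoxazole, a ring of five atoms running O6, N4, C7, C3, C2. It has the isopropyl group on C7, the methyl group on C3, and on C2, beside O6, the bromine atom or the methoxy group. In that ring C7-N4 and C3-C2 are no longer triple bonds, and the formal charges on N4 and O6 are gone.

Either member's barrier starts from the separated molecules; the barriers are given in electronic energy, all of them at B3LYP-D3(BJ)/def2-SVP; a gap is called only where it is larger than 1.0 kcal/mol; each structure is the one optimised in the gas phase, with the solvent model added by a single-point calculation. For the bromo member the barrier in the gas phase is 13.9 kcal/mol, for the methoxy member it is 10.4 kcal/mol; the methoxy member's is the lower by 3.5 kcal/mol. The barriers in a conductor-like polarizable continuum model of toluene are 14.6 kcal/mol for the bromo member and 11.7 kcal/mol for the methoxy member: the methoxy member has the lower barrier, by 2.9 kcal/mol. The change from the gas phase to the conductor-like model of toluene moves the bromo member's barrier by +0.7 kcal/mol and the methoxy member's by +1.3 kcal/mol: the gap (the methoxy member's barrier less the bromo member's) goes from -3.5 kcal/mol to -2.9 kcal/mol and so moves by 0.6 kcal/mol. With 244 pairs of 171 reactions of this class counted, a gap moves by 0.2 kcal/mol in the median where a barrier moves by 1.1 kcal/mol (sizes alone), and by 0.5 kcal/mol or less in eight pairs of ten; of the 130 pairs with a called gap in the gas phase the order is the same in the conductor-like model of toluene for 116, the other way round for none and too close to call for 14; the class's count takes in this pair too. With a further pair of the class in view, the gap in the conductor-like model of toluene is estimated as the gap in the gas phase, plus or minus 0.5 kcal/mol in eight cases of ten; against a gap's 0.2 kcal/mol, a barrier's own median move is 1.1 kcal/mol: twice as much or more; how true the continuum model is lies outside these numbers. Worked on this pair: a move of 0.6 kcal/mol, beyond the allowance of 0.5 kcal/mol; and the order stands: the lower barrier is the methoxy member's in the gas phase and in the conductor-like model of toluene.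

How often such an estimate holds was counted on some computed cases of the class; for further cases it may hold less often.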